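What could the forecaster see? I list it for myself. The two reactants, `O=[C:5]=[NH:3]` and `C=[CH:1][CH:6](NC)[OH:8]`. The two products, `C=[CH:1][C:5](=O)[NH2:3]` and `CN[CH:6]=[O:8]`. The bonds that change. What it did not see: any number of the calculation. I keep that line sharp.

I read the drawings myself. C1 is a vinyl carbon, bonded to C6. C6 also bears the methylamino group and the hydroxyl oxygen O8, and O8 bears H8. In the other reactant, C5 sits between an oxygen and N3. In the products, C1 is bonded to C5, and the former H8 is bonded to N3. So C5-C1 forms and N3-H8 forms. C6-C1 breaks and O8-H8 breaks. The reacting atoms are C1, C6, O8, H8, N3 and C5, and they form a ring of six atoms at the transition state. That much is plain from the structures.

Now the forecaster's reasoning, step by step. The forecaster reasoned that the barrier should have real height, since a strong carbon-carbon bond must be cleaved and the vinyl group would migrate with carbanion-like character. It reasoned that several things should help. The amino lone pair next to C6 was expected to stabilise the developing formamide carbon. C5 was thought to be quite electrophilic. The vinyl carbon could use its pi system to begin bonding to C5 while C6-C1 was still partly intact. From these points the forecaster concluded on its figure for the barrier.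

Next, the hydrogen. The forecaster argued that N3 should be only weakly basic until C5 is attacked and the cumulene bends. It expected H8 to sit mostly on O8 at the transition state, with O8-H8 stretched only a little. For C6-C1 it expected a considerable stretch beyond a normal single bond.

Then the look of the transition state. The forecaster expected a strong release of energy, since two amides would replace a cumulene and a hemiaminal. With H8 expected to stay near O8 as well, the forecaster judged that the transition state should be early.

That is the forecast. I turn to the calculation.

The RGD1 data set gives the saddle point and the energies: electronic energies at B3LYP-D3/TZVP in the gas phase, each side as the set optimised it, each molecule on its own. Ours, on the set's geometries, are the bond orders (Wiberg, IAO basis) and the IAO charges, at B3LYP-D3(BJ)/def2-SVP. The set assigned the saddle point to this reaction with a trained classifier, and it reports no path followed from it at a DFT level.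

I take the breaking carbon-carbon bond as my opening question. The saddle point has a C6-C1 distance of 1.79 Å at the transition state. On that length, the forecast of 2.05 Å for C6-C1 was 0.26 Å too long.

The hydrogen comes next. The optimised structure shows an O8-H8 distance of 1.02 Å. The forecast of 1.05 Å for O8-H8 was 0.03 Å too long, which counts as a hit.

I want the two forming bonds beside these. At the same geometry I find a C5-C1 distance of 1.77 Å and an N3-H8 distance of 1.61 Å.

Lengths are one thing, bond orders another. I go to the bond orders. For the forming pair, the bond order of N3-H8 at the transition state, 0.22, is smaller than that of C5-C1, 0.58. For the breaking pair, the bond order of C6-C1 at the transition state, 0.64, and that of O8-H8, 0.66, are about the same.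

How far has each bond come? I take them one at a time. On the new carbon-carbon bond: C5-C1 has made 58% of its change in bond order at the transition state. On the bond it replaces: C6-C1 has made 35% of its change in bond order. C5-C1 is further along than C6-C1 at the transition state. For the two bonds to H8, N3-H8 has made 24% of its change in bond order at the transition state, and O8-H8 has made 24% of its change in bond order. Over the whole set, the four forming and breaking bonds have made 35% of their change in bond order on average. That brings me to the position of the saddle point, where the blind forecast that the transition state would be early holds: the transition state is early.

Energies remain. I commit to the order: reaction energy, way back, then the climb. The data set has a -23.2 kcal/mol reaction energy for this step. The back reaction faces a reverse barrier above the separate products that comes to 64.0 kcal/mol. In the forward direction there is a barrier above the separate reactants that comes to 40.8 kcal/mol. Against that number, the blind forecast of 33.0 kcal/mol for the barrier was 7.8 kcal/mol too low.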